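Read the drawing first: `C[C:5]([O:2][C@@H:7](c1cccc(C(F)(F)F)c1)[CH:1]=[CH2:9])=[CH2:6]>>C[C:5](=[O:2])[CH2:6][CH2:9]/[CH:1]=[CH:7]\c1cccc(C(F)(F)F)c1`. C7 carries the aryl ring with its trifluoromethyl group and is bonded to O2 and C1. C5 carries a methyl group and is bonded to O2 and to the methylene end C6. C9 is the methylene end of the other double bond. C6-C9 forms and O2-C7 breaks. C5-O2 rises to a double bond, and C7-C1 rises to a double bond. C6-C5 drops to a single bond, and C1-C9 drops to a single bond.

As drawn, from left to right, this step is a Claisen-type [3,3]-sigmatropic rearrangement of an allyl vinyl or allyl aryl ether, sulfide or amine.

The forecaster reasoned that a boat-shaped ring of six atoms would carry an extra cost. It reasoned that stretching the carbon-oxygen bond while the carbon-carbon bond only partly forms would add to that cost. The forecaster thought the ketone taking shape at C5 would make the transition state easier to reach. It reasoned that the aryl group on C7 would steady the partial positive charge there and pull the barrier down. The forecaster judged that the remote trifluoromethyl group would only slightly blunt that help. The forecaster reasoned that trading a carbon-oxygen single bond and a carbon-carbon double bond for a carbon-oxygen double bond and a carbon-carbon single bond would release energy. It also expected the new double bond to gain from conjugation with the ring, and it thought the cis geometry would waste a little of that.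

To pin down the word barrier: the level is ωB97M-V/def2-TZVP//B3LYP-D3(BJ)/def2-SVP in the gas phase and the energies are given in electronic energy, unless something else is named; a barrier is counted from the reactant at its lowest located minimum. This step's numbers are for its boat transition state. The calculation gives a 35.1 kcal/mol barrier in electronic energy above the reactant at its lowest located minimum at ωB97M-V/def2-TZVP//B3LYP-D3(BJ)/def2-SVP in the gas phase. The blind forecast of 30.0 kcal/mol for the barrier in electronic energy above the reactant at its lowest located minimum at ωB97M-V/def2-TZVP//B3LYP-D3(BJ)/def2-SVP in the gas phase lies 5.1 kcal/mol under the calculated value.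

Zero-point energy is the vibrational energy that a molecule keeps even in its lowest state. With it counted, the step shows a 33.8 kcal/mol barrier in electronic energy with zero-point energy above the reactant at its lowest located minimum at ωB97M-V/def2-TZVP//B3LYP-D3(BJ)/def2-SVP in the gas phase. Enthalpy comes next, with a 33.5 kcal/mol barrier in enthalpy above the reactant at its lowest located minimum at ωB97M-V/def2-TZVP//B3LYP-D3(BJ)/def2-SVP in the gas phase. Going from electronic energy to enthalpy at B3LYP-D3(BJ)/def2-SVP in the gas phase lowers the barrier, counted from the reactant at its lowest located minimum, by 1.6 kcal/mol. In free energy the step has a 35.0 kcal/mol barrier in free energy (harmonic, 1 atm) above the reactant at its lowest located minimum at ωB97M-V/def2-TZVP//B3LYP-D3(BJ)/def2-SVP in the gas phase. Going from electronic energy to free energy (harmonic, 1 atm) at B3LYP-D3(BJ)/def2-SVP in the gas phase moves the barrier, counted from the reactant at its lowest located minimum, by 0.1 kcal/mol, which counts as about the same. The low-mode treatment gives a 34.5 kcal/mol barrier in free energy (low modes after Grimme, 1 atm) above the reactant at its lowest located minimum at ωB97M-V/def2-TZVP//B3LYP-D3(BJ)/def2-SVP in the gas phase. The standard state comes last, with a 35.0 kcal/mol barrier in free energy (harmonic, 1 M) above the reactant at its lowest located minimum at ωB97M-V/def2-TZVP//B3LYP-D3(BJ)/def2-SVP in the gas phase and a 34.5 kcal/mol barrier in free energy (low modes after Grimme, 1 M) above the reactant at its lowest located minimum at ωB97M-V/def2-TZVP//B3LYP-D3(BJ)/def2-SVP in the gas phase.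

The minimum at the reactant end of the path is a starting point of its own, which gives a 30.2 kcal/mol barrier in electronic energy above the minimum at the reactant end of the path at ωB97M-V/def2-TZVP//B3LYP-D3(BJ)/def2-SVP in the gas phase.

Where does the step lead? The path ends with a -22.4 kcal/mol reaction energy in electronic energy between the minima at the two ends of the path at ωB97M-V/def2-TZVP//B3LYP-D3(BJ)/def2-SVP in the gas phase. The calculation also has a -23.4 kcal/mol reaction energy in electronic energy between the minima at the two ends of the path at B3LYP-D3(BJ)/def2-SVP in the gas phase. The step shows a -20.6 kcal/mol reaction energy in electronic energy between the separate, relaxed molecules of the two sides at ωB97M-V/def2-TZVP//B3LYP-D3(BJ)/def2-SVP in the gas phase. The blind forecast of -20.0 kcal/mol for the reaction energy in electronic energy between the separate, relaxed molecules of the two sides at ωB97M-V/def2-TZVP//B3LYP-D3(BJ)/def2-SVP in the gas phase lies 0.6 kcal/mol over the calculated value and counts as a hit.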